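In `F[C:3]([CH:1]=[CH2:5])=[CH2:8].C[C:2](c1ncco1)=[S:9]>>C[C@:2]1(c2ncco2)[CH2:8][C:3](F)=[CH:1][CH2:5][S:9]1`, the bonds that have to be made are C8-C2 and C5-S9. The step drawn here, read from left to right, is a hetero-Diels-Alder reaction of a diene with a thiocarbonyl compound. The diene on the left is a chain of four carbons in the order C8, C3, C1, C5, with a double bond at each end of the chain. C8 and C5 are its methylene ends, C3 carries the fluorine, and C1 carries one hydrogen. The thiocarbonyl partner has a double bond between C2 and S9; C2 also bears a methyl group and an oxazole ring, a five-membered ring joined through the carbon that lies between its nitrogen and its oxygen. In the diene, C8-C3 drops to a single bond, C1-C5 drops to a single bond, and C3-C1 rises to a double bond. In the other partner, C2-S9 drops to a single bond. The product is one molecule, a six-membered ring of five carbons and one sulfur, in which C8 stands between C2 and C3, and C5 between C1 and S9. C2, now bonded to S9, C8, the methyl group and the oxazole ring, is a stereocentre, drawn as one configuration. The energies are electronic, in the gas phase; the two levels differ in how the energy is computed, not in the structures: the geometries are those of B3LYP-D3(BJ)/def2-SVP; reaction energies are differences between the separate, relaxed molecules of the two sides. At M06-2X/def2-TZVP this step's reaction energy is -38.1 kcal/mol; at ωB97M-V/def2-TZVP it is -40.6 kcal/mol; the shift is -2.5 kcal/mol. Over 160 counted steps of this class, the median shift is -2.8 kcal/mol and eight of ten fall between -4.3 kcal/mol and -1.4 kcal/mol; not among those counted, this step lies inside that span. As to a further step of the class, take 2.8 kcal/mol off the value at M06-2X/def2-TZVP, and the result estimates that step's reaction energy at ωB97M-V/def2-TZVP, allowing 1.5 kcal/mol, as far as that span reaches from the median; such a margin covers the move from one level to the other and says nothing of the error left at the second; the margin, 1.5 kcal/mol, is more than half of the median's 2.8 kcal/mol: the rule tells which way the reaction energy shifts rather than by how much. On this step: -38.1 kcal/mol less 2.8 kcal/mol gives -40.9 kcal/mol, against -40.6 kcal/mol at ωB97M-V/def2-TZVP; the difference, 0.3 kcal/mol, is inside the margin; if the 2.8 kcal/mol is left out, the gap comes to 2.5 kcal/mol.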